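Let us put the reaction on the board: `N=[CH2:2].C[NH:4][CH:6]=O>>[H]/N=[CH:2]/[NH:4]C.O=[CH2:6]`.

The forecaster thought first of a double exchange, with H2 passing from C2 to C6 and N4 passing from C6 to C2. It pictured a single cyclic transition structure holding all four of these atoms. The forecaster reasoned that such a four-membered ring would carry a geometric penalty. It expected H2 to sit between two carbons pushed close together. The forecaster argued that N4 would have to stretch its bond to C6 during the same motion. It judged that the partial double-bond character of that bond would be lost before the new bond to C2 was well formed. The forecaster concluded that these two costs would fix the barrier above the encounter complex.

The forecaster reasoned that products and reactants would be roughly comparable in energy. It concluded that this balance and a tightly synchronous ring would place the transition state centrally. It expected the forming C6-H2 to be well developed at that point. It also expected N4-C2 to stand between a nonbonded contact and a full single bond.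

We turn now to the calculation, and we start by naming the molecules. Partner A is `[CH2:2]=N`, which bears C2 and H2, and partner B is `C[NH:4][CH:6]=O`, which bears N4 and C6. On the drawn structures, C2 holds H2 and C6 holds N4. Two bonds form, C6-H2 and N4-C2, and two break, C2-H2 and N4-C6. The methyl group stays on N4 from start to finish, and each partner's double bond to its heteroatom appears on both sides of the arrow. At the transition state the reacting atoms form a ring of four atoms.

Now the height of the climb, and we agree on our terms for it. Unless something else is named, an energy here is an electronic energy at M06-2X/def2-TZVP on geometries from B3LYP-D3(BJ)/def2-SVP in the gas phase, and a barrier is counted from the complex of the two partners. For this ring the calculation gives a barrier in electronic energy above the complex of the two partners at M06-2X/def2-TZVP//B3LYP-D3(BJ)/def2-SVP in the gas phase that comes to 67.8 kcal/mol. The blind forecast of 48.0 kcal/mol for the barrier in electronic energy above the complex of the two partners at M06-2X/def2-TZVP//B3LYP-D3(BJ)/def2-SVP in the gas phase came out 19.8 kcal/mol too low.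

Let us take the forming bonds one at a time. On the carbon-hydrogen side we mark C6-H2 measuring 1.12 Å at the product end of the path and C6-H2 measuring 1.60 Å at the transition state. The forecast of 1.40 Å for C6-H2 came out 0.20 Å too short.

We move across the ring to the nitrogen. The optimised structures have N4-C2 measuring 1.36 Å at the product end of the path and N4-C2 measuring 1.54 Å at the transition state. The forecast of 1.65 Å for N4-C2 came out 0.11 Å too long, which counts as a hit.

The breaking bonds go up beside them. For the bond that H2 leaves, we write C2-H2 measuring 1.11 Å at the reactant end of the path and C2-H2 measuring 1.35 Å at the transition state. For the bond that N4 gives up, we write N4-C6 measuring 1.36 Å at the reactant end of the path and N4-C6 measuring 1.57 Å at the transition state.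

Lengths alone leave us wanting electrons on the board as well. By bond order is meant the Wiberg bond order in the IAO basis, by charge the IAO charge, at B3LYP-D3(BJ)/def2-SVP. The orbitals of the two partners come up to begin with: the gap from the HOMO of partner B to the LUMO of partner A at B3LYP-D3(BJ)/def2-SVP, 6.5 eV, is smaller than the gap from the HOMO of partner A to the LUMO of partner B at B3LYP-D3(BJ)/def2-SVP, 8.0 eV. As for the charge itself, partner B has given up 0.24 e of charge at the transition state, and partner A has taken up 0.24 e of charge at the transition state. The migrating hydrogen carries a charge of 0.11 e on H2 at the reactant end of the path and then a charge of 0.00 e on H2 at the transition state. The nitrogen in the ring carries a charge of -0.33 e on N4 at the reactant end of the path and then a charge of -0.14 e on N4 at the transition state.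

Now we look at the bonds through their orders. Among the forming pair, the bond order of C6-H2 at the transition state, 0.29, is smaller than that of N4-C2, 0.83. Among the breaking pair, the bond order of C2-H2 at the transition state, 0.52, is smaller than that of N4-C6, 0.76. Expressed as progress, N4-C2 has made 67% of its change in bond order at the transition state, and C6-H2 has made 31% of its change in bond order. With N4-C2 well ahead of C6-H2, the ring is less synchronous than the forecaster expected. On the breaking side, C2-H2 has made 44% of its change in bond order, and N4-C6 has made 38% of its change in bond order. The four forming and breaking bonds have made 45% of their change in bond order on average. On where this saddle point stands along the path, the blind forecast that the transition state would be central holds: the transition state is central.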